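In `C#[C:9][O:4][C:6](=O)[O:5]C>>C#[C:9][O:5]C.O=[C:6]=[O:4]`, one bond has to be made, O5-C9, and two have to be broken, O4-C9 and C6-O5. Steps of two public data sets, computed anew, with the same pattern of forming, breaking and order-changing bonds between the same elements make up its class. The reactant, `C#[C:9][O:4][C:6](=O)[O:5]C`, is ethynyl methyl carbonate. Its central carbon, C6, carries three oxygens: an unlabelled carbonyl oxygen, drawn with a double bond, and the two singly bonded oxygens O4 and O5. O4 links C6 to C9, an alkyne carbon joined by a triple bond to a terminal carbon that bears one hydrogen. O5 links C6 to a methyl group, and this methyl group stays on O5 throughout the step. The triple bond is drawn in the reactant and in the product alike, and no hydrogen changes its place. The four reacting atoms are therefore C9, O4, C6 and O5. The step is an exchange of oxygen at C9: O4 is the oxygen on C9 in the reactant, and O5 is the oxygen on C9 in the product. O4 remains attached to C6, and C6-O4 rises to a double bond. At the transition state, the reacting atoms form a ring of four atoms. One reactant molecule gives two product molecules. The first, `C#[C:9][O:5]C`, is methoxyacetylene: O5-C9 is its new bond, and C9 now bears the methoxy oxygen beside its triple bond. The second, `O=[C:6]=[O:4]`, is carbon dioxide: C6 now bears two double bonds, one to O4 and one to the former carbonyl oxygen.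

Gas phase, electronic energies, barriers from the minimum at the reactant end of the path; the geometries come from B3LYP-D3(BJ)/def2-SVP. -0.9 kcal/mol: by so much this step's barrier moves from B3LYP/def2-SVP, 62.3 kcal/mol, to B3LYP-D3(BJ)/def2-SVP, 61.4 kcal/mol. That move has a median of -0.7 kcal/mol in its class (112 steps computed alike) and runs from -1.5 kcal/mol to -0.1 kcal/mol in eight of ten: this step lies inside that span. For a next step of this class computed alike: add the class's median to the barrier at B3LYP/def2-SVP and allow for 0.8 kcal/mol: in eight of ten or more of these steps the sum lay that near the barrier at B3LYP-D3(BJ)/def2-SVP. On this step itself 62.3 kcal/mol with the median added gives 61.6 kcal/mol, 0.2 kcal/mol from the 61.4 kcal/mol at B3LYP-D3(BJ)/def2-SVP: within that allowance; with nothing added the two barriers lie 0.9 kcal/mol apart; this step is one of the 112 steps counted.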